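`C[CH2:5][OH:4].COC[C:6](c1ccccc1F)=[O:7]`

Student: what does "the barrier" of this step mean, and how high is it?

Tutor: Let us begin with what sits on the reacting atoms. In the alcohol, C5 carries a methyl group, O4 and H5, and O4 carries H4. In the ketone, C6 carries O7, a methoxymethyl group and a benzene ring with a fluorine ortho to C6. The step as drawn is `C[CH2:5][OH:4].COC[C:6](c1ccccc1F)=[O:7]>>C[CH:5]=[O:4].COC[C@H:6](c1ccccc1F)[OH:7]`. H5 travels from C5 to C6, and H4 travels from O4 to O7. So H5-C6 and H4-O7 form, while H5-C5 and O4-H4 break. C5-O4 rises to a double bond, and C6-O7 drops to a single bond. The step drawn here, read from left to right, is an uncatalysed transfer of two hydrogens from an alcohol to a carbonyl group.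

What would one expect from these structures alone? A blind forecaster looked at them before any calculation was consulted. The forecaster reasoned that both hydrogens must move in one concerted event because no metal or base was present. It thought that charge separation along the path of H5 would find poor stabilization. It judged that the fluorophenyl ring and the methoxymethyl group would help H5 reach C6 a little. It expected a barrier somewhat below that of a plain dialkyl ketone.

The forecaster reasoned that reducing an aldehyde was more favourable than reducing a ketone. It argued that the ketone would also lose its conjugation with the ring. It thought the product alcohol could recover a little through contact with the ether oxygen. It concluded that the exchange would be uphill.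

Now to your question. One saddle point can be quoted as several different numbers, all of them correct, so we fix a convention before quoting any. Unless something else is named, barriers are counted from the separated molecules and given in electronic energy, in the gas phase, at ωB97M-V/def2-TZVP//B3LYP-D3(BJ)/def2-SVP. On that footing, the calculation gives a 26.8 kcal/mol barrier above the separated molecules, in electronic energy at ωB97M-V/def2-TZVP//B3LYP-D3(BJ)/def2-SVP in the gas phase. The blind forecast of 38.0 kcal/mol for the barrier in electronic energy above the separated molecules at ωB97M-V/def2-TZVP//B3LYP-D3(BJ)/def2-SVP in the gas phase was 11.2 kcal/mol too high.

Next, hold the structures still and change only the method applied to them. Keeping the structures of the saddle point and of the minima on both sides as B3LYP-D3(BJ)/def2-SVP gave them, the barrier in electronic energy above the separated molecules in the gas phase is 17.4 kcal/mol at B3LYP-D3(BJ)/def2-SVP, 28.6 kcal/mol at B3LYP/6-31G(d), 24.2 kcal/mol at M06-2X/6-31G(d), 15.5 kcal/mol at PBE0-D3(BJ)/def2-SVP and 26.8 kcal/mol at ωB97M-V/def2-TZVP. Each of three of these can be set against the level that made the geometries. One comparison runs like this: from B3LYP-D3(BJ)/def2-SVP to B3LYP/6-31G(d)//B3LYP-D3(BJ)/def2-SVP the barrier, counted from the separated molecules, rises by 11.2 kcal/mol; both barriers are in electronic energy in the gas phase. A second concerns another functional: from B3LYP-D3(BJ)/def2-SVP to M06-2X/6-31G(d)//B3LYP-D3(BJ)/def2-SVP the barrier, counted from the separated molecules, rises by 6.8 kcal/mol; both barriers are in electronic energy in the gas phase. In the third case, from B3LYP-D3(BJ)/def2-SVP to PBE0-D3(BJ)/def2-SVP//B3LYP-D3(BJ)/def2-SVP the barrier, counted from the separated molecules, falls by 1.9 kcal/mol; both barriers are in electronic energy in the gas phase.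

Last comes the surrounding medium. At B3LYP-D3(BJ)/def2-SVP, in electronic energy, a conductor-like polarizable continuum model of acetonitrile in place of the gas phase raises the barrier, counted from the separated molecules, by 3.7 kcal/mol. A second model of that solvent also has its entry: at B3LYP-D3(BJ)/def2-SVP, in electronic energy, the SMD (solvation model based on density) continuum model of acetonitrile in place of the gas phase raises the barrier, counted from the separated molecules, by 3.1 kcal/mol. Turning to the other solvent, at B3LYP-D3(BJ)/def2-SVP, in electronic energy, a conductor-like polarizable continuum model of toluene in place of the gas phase raises the barrier, counted from the separated molecules, by 2.0 kcal/mol. Its second model gives the remaining entry: at B3LYP-D3(BJ)/def2-SVP, in electronic energy, the SMD (solvation model based on density) continuum model of toluene in place of the gas phase raises the barrier, counted from the separated molecules, by 1.9 kcal/mol.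

That leaves the question of where the step leads. The step has a reaction energy of -2.0 kcal/mol between the separate, relaxed molecules of the two sides, in electronic energy at ωB97M-V/def2-TZVP//B3LYP-D3(BJ)/def2-SVP in the gas phase. The blind forecast of 6.0 kcal/mol for the reaction energy in electronic energy between the separate, relaxed molecules of the two sides at ωB97M-V/def2-TZVP//B3LYP-D3(BJ)/def2-SVP in the gas phase was 8.0 kcal/mol too high. The path has a reaction energy of -2.7 kcal/mol between the minima at the two ends of the path, in electronic energy at ωB97M-V/def2-TZVP//B3LYP-D3(BJ)/def2-SVP in the gas phase. The path also has a reaction energy of -0.7 kcal/mol between the minima at the two ends of the path, in electronic energy at B3LYP-D3(BJ)/def2-SVP in the gas phase.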